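Which bonds have to be made, and which broken, when you read this reaction from left to right: `[CH:4]#[N+:6][S-:1].C[C:3](C)=[CH:5]c1c(F)c(F)c(F)c(F)c1F>>C[C:3]1(C)[CH:4]=[N:6][S:1][C@@H:5]1c1c(F)c(F)c(F)c(F)c1F`? As drawn, from left to right, this step is a 1,3-dipolar cycloaddition of a nitrile sulfide to an alkene. Take the two molecules one at a time. What is the nitrile sulfide? It is a chain of three heavy atoms. C4 carries one hydrogen and a triple bond to N6, N6 carries a formal positive charge, and S1 at the other end of the chain carries a formal negative charge. And the alkene? C3 and C5 share its double bond. C3 carries two methyl groups. C5 carries one hydrogen and a benzene ring with five fluorine atoms on it, one on each ring carbon that is free of the alkene. Now the changes. Two bonds form: C4-C3 joins the carbon of the nitrile sulfide to the alkene, and S1-C5 joins its sulfur to the alkene's other carbon. Does any bond break outright? None does. C3-C5 drops to a single bond. C4-N6, a triple bond on the left, stands as a double bond on the right. What is new in the product? It holds a five-membered ring, with nitrogen and sulfur side by side in it, and it carries no formal charges. C3 now bears its two methyl groups along with C4 and C5. C5 bears its hydrogen, the fluorinated ring and S1, and it is drawn with a defined configuration. On geometries from B3LYP-D3(BJ)/def2-SVP throughout: electronic energies in the gas phase, with barriers from the separated molecules. +3.1 kcal/mol: by so much this step's barrier moves from B3LYP-D3(BJ)/def2-SVP, 5.6 kcal/mol, to B3LYP-D3(BJ)/def2-TZVP, 8.7 kcal/mol. The class's own record, 453 steps computed alike: a median move of +3.0 kcal/mol, eight of ten from +2.2 kcal/mol to +4.1 kcal/mol: this step lies inside that span. A next step of this class computed alike: its barrier at B3LYP-D3(BJ)/def2-SVP plus the class's median, give or take 1.1 kcal/mol, is what to expect at B3LYP-D3(BJ)/def2-TZVP: it held in eight of ten or more of these steps. Tried on this step: 8.6 kcal/mol expected, 8.7 kcal/mol found at B3LYP-D3(BJ)/def2-TZVP: off by 0.1 kcal/mol, inside the allowance.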